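The bonds to be made and broken can be read off the reaction as drawn: `N#C[C:3]#[N+:2][O-:6].CC/[CH:8]=[CH:1]/C=O>>CC[C@@H:8]1[O:6][N:2]=[C:3](C#N)[C@H:1]1C=O`. As drawn, from left to right, this step is a 1,3-dipolar cycloaddition of a nitrile oxide to an alkene. Two bonds form, C3-C1 and O6-C8, and each joins an atom of the one molecule to an atom of the other. C3-N2 is drawn as a triple bond on the left and as a double bond on the right, and C1-C8 drops to a single bond. N2-O6 is drawn as a single bond on both sides.

In the nitrile oxide, C3 bears a cyano group and is triply bonded to N2. N2 carries the formal positive charge, and O6, bonded to N2 alone, carries the formal negative charge. The alkene is a five-carbon aldehyde whose double bond lies between C1 and C8. C1 bears the formyl group and one hydrogen, C8 bears an ethyl group and one hydrogen, and the formyl and ethyl groups stand trans across C1-C8 as drawn. The connection drawn puts O6 on the carbon with the ethyl group and C3 on the carbon with the formyl group.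

The product holds a new five-membered ring of O6, N2, C3, C1 and C8, and its drawn structure carries no formal charges. C3 now bears C1 beside its cyano group, C8 now bears O6 beside its ethyl group, and C1 and C8 are both drawn as stereocentres. Geometries from B3LYP-D3(BJ)/def2-SVP; on them electronic energies in the gas phase, barriers from the separated molecules. 17.7 kcal/mol at M06-2X/def2-TZVP, 13.9 kcal/mol at ωB97M-V/def2-TZVP: this step's barrier moves by -3.8 kcal/mol between the two. For that change the class's median is -3.1 kcal/mol over 1,453 steps computed alike; eight of ten lie between -3.7 kcal/mol and -2.2 kcal/mol; this step lies under the lower end of that span. What to allow for on a next step of this class computed alike: 0.9 kcal/mol around the barrier at M06-2X/def2-TZVP with the class's median added, as in eight of ten or more of these steps. Held against this step: the sum, 14.6 kcal/mol, lies 0.7 kcal/mol from the barrier at ωB97M-V/def2-TZVP, 13.9 kcal/mol: inside the allowance.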